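Bonds to make in `C[N+:9](=[CH2:4])[CH2-:1].C[C:2]#[C:5]c1cc(F)cc(F)c1>>C[N:9]1[CH2:4][C:2](C)=[C:5](c2cc(F)cc(F)c2)[CH2:1]1`: C4-C2 and C1-C5. No bond breaks outright as drawn. C4-N9 drops to a single bond, and C2-C5 is drawn triple on the left and double on the right. On the ylide side, N9 carries a methyl group and links the two carbon ends, C1 and C4. On the alkyne side, C2 carries a methyl group and C5 the difluorophenyl ring. So C4 joins the methyl-bearing carbon and C1 joins the aryl-bearing one, and the product is a five-membered ring of N9, C4, C2, C5 and C1 with the C2-C5 double bond inside it.

As drawn, from left to right, this step is a 1,3-dipolar cycloaddition of an azomethine ylide to an alkyne.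

Open points for these notes: how high is the barrier of this one saddle point, what happens to that number when the kind of energy changes, and what happens when the level changes on the same geometries? And where does the step end?

One convention goes down before any energy: the level is ωB97M-V/def2-TZVP//B3LYP-D3(BJ)/def2-SVP in the gas phase, the energies are given in electronic energy and a barrier is counted from the complex of the two partners, unless something else is named. The saddle point stands at a barrier of 4.5 kcal/mol above the complex of the two partners, in electronic energy at ωB97M-V/def2-TZVP//B3LYP-D3(BJ)/def2-SVP in the gas phase.

Now a walk through the kinds of energy, with the same saddle point throughout. The first rung is a barrier of 5.3 kcal/mol above the complex of the two partners, in electronic energy with zero-point energy at ωB97M-V/def2-TZVP//B3LYP-D3(BJ)/def2-SVP in the gas phase. Next comes a barrier of 4.2 kcal/mol above the complex of the two partners, in enthalpy at ωB97M-V/def2-TZVP//B3LYP-D3(BJ)/def2-SVP in the gas phase. The third rung is a barrier of 7.7 kcal/mol above the complex of the two partners, in free energy (harmonic, 1 atm) at ωB97M-V/def2-TZVP//B3LYP-D3(BJ)/def2-SVP in the gas phase. The other standard state goes with a barrier of 7.7 kcal/mol above the complex of the two partners, in free energy (harmonic, 1 M) at ωB97M-V/def2-TZVP//B3LYP-D3(BJ)/def2-SVP in the gas phase.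

Reminder on the low-mode treatment: each vibration's entropy is taken between that of a harmonic oscillator and that of a free rotor, the softer the vibration the closer to the rotor, while the remaining vibrational terms stay harmonic. With that treatment the saddle point has a barrier of 6.6 kcal/mol above the complex of the two partners, in free energy (low modes after Grimme, 1 atm) at ωB97M-V/def2-TZVP//B3LYP-D3(BJ)/def2-SVP in the gas phase. The other standard state goes with a barrier of 6.6 kcal/mol above the complex of the two partners, in free energy (low modes after Grimme, 1 M) at ωB97M-V/def2-TZVP//B3LYP-D3(BJ)/def2-SVP in the gas phase.

The same walk can also be noted as shifts. At B3LYP-D3(BJ)/def2-SVP in the gas phase, electronic energy with zero-point energy in place of electronic energy moves the barrier, counted from the complex of the two partners, by 0.8 kcal/mol: the two values count as about the same. At B3LYP-D3(BJ)/def2-SVP in the gas phase, enthalpy in place of electronic energy moves the barrier, counted from the complex of the two partners, by 0.3 kcal/mol: the two values count as about the same. At B3LYP-D3(BJ)/def2-SVP in the gas phase, free energy (harmonic, 1 atm) in place of electronic energy raises the barrier, counted from the complex of the two partners, by 3.2 kcal/mol. At B3LYP-D3(BJ)/def2-SVP in the gas phase, free energy (low modes after Grimme, 1 atm) in place of electronic energy raises the barrier, counted from the complex of the two partners, by 2.1 kcal/mol.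

Now the kind of energy stays put, the geometries stay put, and only the level changes. One set of structures, the saddle point and the minima on both sides as optimised at B3LYP-D3(BJ)/def2-SVP, gives a barrier in electronic energy above the complex of the two partners in the gas phase of 3.0 kcal/mol at B3LYP-D3(BJ)/def2-SVP, 3.5 kcal/mol at B3LYP/6-31G(d), 2.5 kcal/mol at PBE0-D3(BJ)/def2-TZVP, 4.6 kcal/mol at ωB97X-D/def2-SVP and 4.5 kcal/mol at ωB97M-V/def2-TZVP.

Each of these also goes against the level that made the geometries. Set against B3LYP-D3(BJ)/def2-SVP, B3LYP/6-31G(d)//B3LYP-D3(BJ)/def2-SVP moves the barrier, counted from the complex of the two partners, by 0.5 kcal/mol: the two values count as about the same; both barriers are in electronic energy in the gas phase. Next one in the row: set against B3LYP-D3(BJ)/def2-SVP, PBE0-D3(BJ)/def2-TZVP//B3LYP-D3(BJ)/def2-SVP moves the barrier, counted from the complex of the two partners, by 0.5 kcal/mol: the two values count as about the same; both barriers are in electronic energy in the gas phase. Last one in this set: set against B3LYP-D3(BJ)/def2-SVP, ωB97X-D/def2-SVP//B3LYP-D3(BJ)/def2-SVP raises the barrier, counted from the complex of the two partners, by 1.6 kcal/mol; both barriers are in electronic energy in the gas phase.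

That leaves the final open point, the far end of the path. The step ends with a reaction energy that comes to -77.4 kcal/mol between the minima at the two ends of the path, in electronic energy at B3LYP-D3(BJ)/def2-SVP in the gas phase. It also carries a reaction energy that comes to -81.4 kcal/mol between the minima at the two ends of the path, in electronic energy at ωB97M-V/def2-TZVP//B3LYP-D3(BJ)/def2-SVP in the gas phase.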